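In `COC(=O)[CH:9]=[N+:3]=[N-:6].COC[CH:8]=[S:5]>>COC[C@H:8]1[N:6]=[N:3][C@@H:9](C(=O)OC)[S:5]1`, the bonds to be made are C9-S5 and N6-C8, and C9-N3 and S5-C8 each drops to a single bond. As drawn, from left to right, this step is a 1,3-dipolar cycloaddition of a diazo compound to a thiocarbonyl group.

What does the diazo compound bring? In `COC(=O)[CH:9]=[N+:3]=[N-:6]`, C9 bears one hydrogen and the methyl ester group and is double-bonded to N3. N3 carries the formal positive charge and is double-bonded to the terminal nitrogen N6, which carries the formal negative charge.

What does its partner bring? In `COC[CH:8]=[S:5]`, a thioaldehyde, C8 bears one hydrogen and a methoxymethyl group and is double-bonded to S5.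

What is new in `COC[C@H:8]1[N:6]=[N:3][C@@H:9](C(=O)OC)[S:5]1`? A ring closes through C8, N6, N3, C9 and S5. S5 now joins the two carbons. C9 keeps its hydrogen and ester group and C8 its hydrogen and methoxymethyl group, and each of these carbons is drawn as a stereocentre. N3 and N6 carry no formal charge any more, and they stand in the ring as a nitrogen-nitrogen double bond between C9 and C8.

Measured from the separated molecules, the two barriers share one level, B3LYP-D3(BJ)/def2-SVP, which also gave geometries and harmonic frequencies; each gas counts as ideal, 1 atm, 298.15 K; in this class two molecules meet at the saddle point. To the electronic barrier are added the changes in zero-point energy and thermal enthalpy and the entropy term, which is minus the temperature times the change in entropy. In free energy the barrier of this step reads 16.6 kcal/mol, in electronic energy 3.4 kcal/mol: they differ by the correction, +13.2 kcal/mol. The entropy term alone comes to +12.3 kcal/mol: at the saddle point two molecules move as one unit, and free motion has turned into vibration.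

47 steps counted for the class: a median correction of +14.4 kcal/mol, four in five between +13.3 kcal/mol and +15.0 kcal/mol; this step's correction lies under that range. The electronic barrier of a further step, raised by 14.4 kcal/mol, estimates the barrier in free energy; the margin, 1.1 kcal/mol, was enough for at least four in five counted steps. The rule's answer for this step is 17.8 kcal/mol, the calculated barrier 16.6 kcal/mol; they part by 1.2 kcal/mol: outside the margin.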